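`CC(C)OC[C:9][O:2]C.C[SiH3:6]`

Which of the bonds C9-Si6, C9-H6 and Si6-H6 have to be made, and which broken, in `CC(C)OC[C:9][O:2]C.C[SiH3:6]>>CC(C)OC[C@H:9]([O:2]C)[SiH2:6]C`?

The step drawn here, read from left to right, is an insertion of a singlet carbene into the Si-H bond of a hydrosilane.

C9-Si6 and C9-H6 form, two new bonds at one carbon, and Si6-H6 breaks. Both atoms of the lost bond, Si6 and H6, end up bonded to C9.

What are the two molecules on the left? The carbene is `C[O:2][C:9]COC(C)C`. Its carbene carbon is C9, drawn with two bonds and bearing no hydrogen. One substituent on C9 is a methoxy group, attached through O2. The other is a methylene group that carries an isopropoxy group. The hydrosilane is `C[SiH3:6]`, methylsilane. Its silicon, Si6, carries a methyl group and three hydrogens, H6 among them.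

What is the one molecule on the right? It is `C[O:2][C@@H:9](COC(C)C)[SiH2:6]C`, which holds two ether oxygens and a silicon atom. C9 now has four different groups on it: the former H6, the silyl group through Si6, the methoxy group through O2, and the methylene group. This makes C9 a stereocentre, and the product is drawn with one defined configuration there. Si6 has two hydrogens on the product side, where the hydrosilane has three, and its new partner is C9.

Both reaction energies are taken between the separate, relaxed molecules of the two sides, the reactant side's energy being taken off the product side's; energies, geometries and harmonic frequencies alike come from B3LYP-D3(BJ)/def2-SVP, gas phase; in this class two molecules become one.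

This step has an electronic reaction energy of -75.9 kcal/mol; with zero-point energy it stands at -70.5 kcal/mol: a correction of +5.4 kcal/mol.

Joining two molecules into one turns part of their free motion into vibrations; each vibration holds zero-point energy even at absolute zero, and the product side carries more of that energy.

Class aside, over 22,029 computed steps in which two molecules become one, none larger than 28 non-hydrogen atoms, the corrections centre on a median of +4.5 kcal/mol, with four in five between +3.4 kcal/mol and +5.6 kcal/mol; without a class to go by, the estimate is the electronic reaction energy plus 4.5 kcal/mol, give or take 1.1 kcal/mol. That margin comes from the classes counted, most of them cycloadditions, and holds less often outside them.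

Counting this class alone, 39 steps give a median correction of +5.0 kcal/mol, four in five between +4.4 kcal/mol and +5.6 kcal/mol; the step told here stands inside that range.

The reaction energy with zero-point energy of a further step of this class is estimated by its electronic reaction energy plus 5.0 kcal/mol, the margin being 0.6 kcal/mol, as far as that range reaches from the median; what the margin covers is the correction's spread, not the error of a reaction energy.

On this step, by the count of molecules alone, -75.9 kcal/mol plus 4.5 kcal/mol gives -71.4 kcal/mol, 0.9 kcal/mol from the computed -70.5 kcal/mol: inside the count's margin of 1.1 kcal/mol.

The class's rule on this step: -75.9 kcal/mol plus 5.0 kcal/mol gives -70.9 kcal/mol, 0.4 kcal/mol from the computed -70.5 kcal/mol, inside the class's margin of 0.6 kcal/mol; of the two the class's rule lands nearer.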